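Let us look at what sits where in `COC(=O)[C:5]1=[C:4](c2ccc(Cl)cc2)[C@@H:3]2O[C@H:1]1[CH:9]=[CH:8]2`. The ester group stands on C5 and the chlorophenyl group on C4. C1 is next to the ester-bearing carbon and C3 next to the aryl-bearing carbon, and the ring oxygen bridges C1 and C3. C4 and C5 share one double bond of the skeleton. C8 and C9 carry one hydrogen each and share the other. Drawn in full, the step we have on the board is `COC(=O)[C:5]1=[C:4](c2ccc(Cl)cc2)[C@@H:3]2O[C@H:1]1[CH:9]=[CH:8]2>>COC(=O)[c:5]1[c:4](-c2ccc(Cl)cc2)[cH:3]o[cH:1]1.[CH:8]#[CH:9]`.

As drawn, from left to right, this step is a retro-Diels-Alder loss of an alkyne from a 7-oxanorbornadiene to a furan.

Two bonds break, C3-C8 and C1-C9. C8 and C9 leave as the alkyne, and the oxygen, C1, C3, C4 and C5 stay behind as the furan ring.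

The forecaster reasoned that both groups sat on the ring fragment being re-formed. It expected them to act on the two breaking bonds almost equally, so the two cleavages should run together with no clear leader. It thought the path should run in a single stage through one transition state. The forecaster pictured that transition state roughly midway, since the fragmentation should be neither strongly exothermic nor strongly endothermic. It argued that losing a small alkyne should be fairly demanding, and that the gain of the furan ring and the conjugating groups would bring the barrier down.

We now walk along the path. For what comes, energies are given in electronic energy at B3LYP-D3(BJ)/def2-SVP in the gas phase, unless something else is named, and a barrier is counted from the minimum at the reactant end of the path, and the bond orders are of Wiberg's kind, in the IAO basis.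

We keep our eyes on C3-C8 and C1-C9: 3% into the stretch of the path in which the bonds change, the electronic energy at B3LYP-D3(BJ)/def2-SVP in the gas phase stands at 6.6 kcal/mol above the minimum at the reactant end of the path; C3-C8 is 1.71 Å long (bond order 0.89), C1-C9 is 1.62 Å long (0.92).

Where does the transition state lie? The transition state comes at 53% of the stretch of the path in which the bonds change. The blind forecast that the transition state would be central does not hold: judged by how far the bond changes have come, the transition state is late.

How high does the path go? The calculation gives a barrier of 37.8 kcal/mol in electronic energy above the minimum at the reactant end of the path at B3LYP-D3(BJ)/def2-SVP in the gas phase. Beside it stands a barrier of 41.5 kcal/mol in electronic energy above the minimum at the reactant end of the path at ωB97M-V/def2-TZVP//B3LYP-D3(BJ)/def2-SVP in the gas phase. On the height, the blind forecast of 31.0 kcal/mol for the barrier in electronic energy above the minimum at the reactant end of the path at B3LYP-D3(BJ)/def2-SVP in the gas phase was 6.8 kcal/mol too low.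

For the two breaking bonds, C3-C8 reaches half of its change at 43% of the stretch of the path in which the bonds change, and C1-C9 reaches half of its change at 48% of that stretch. As to the sequence, the blind forecast that the two bonds would change together along the path is left without a verdict here. The forecast that the path would run in one stage holds: along the path the bonds change in one stage.

We return to C3-C8 and C1-C9: 73% into the stretch of the path in which the bonds change, the electronic energy at B3LYP-D3(BJ)/def2-SVP in the gas phase stands at 32.2 kcal/mol above the minimum at the reactant end of the path; C3-C8 is 2.42 Å long (bond order 0.14), C1-C9 is 2.31 Å long (0.17).

At 73% of that stretch the path is not yet at its end: the energy there lies 20.4 kcal/mol above the minimum at the product end of the path. The calculation closes with an 11.8 kcal/mol reaction energy in electronic energy between the minima at the two ends of the path at B3LYP-D3(BJ)/def2-SVP in the gas phase.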